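A: Let us read the two drawings. The hydrogen member is `C/[CH:4]=[C:3](O)\[CH:1]=[CH:8]/N` and the methyl member is `C/[C:8](N)=[CH:1]/[C:3](O)=[CH:4]\C`. In both, C4 bears a methyl group, C3 bears the hydroxy group, C1 has only a hydrogen, and C8 bears the amino group.

B: And the one change?

A: It sits on C8 itself: a hydrogen there in one reactant, a methyl group in the other. C8 is an atom that gains a bond.

B: Which bonds change between reactant and product?

A: C8-C4 forms, and that gives the products `C[CH:4]1[C:3](O)=[CH:1][CH:8]1N` and `C[CH:4]1[C:3](O)=[CH:1][C:8]1(C)N`, each with a ring of four carbons. C3-C4 drops to a single bond. C3-C1 rises to a double bond. The bond between C1 and C8 drops to a single bond as well.

B: What would one say about the barriers from the drawings alone?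

A: The forecaster reasoned that the groups on both termini would have to sweep past one another as the ring closes. It reasoned that a methyl group on C8 would get in the way where a hydrogen would not. The forecaster argued that the extra alkyl group would also stabilise the double bond of the reactant, so that giving it up should take extra energy. It thought that any help from the methyl group to developing radical or cationic character at C8 would be slight, because the amino group was thought to meet that demand. The forecaster expected the hydrogen member to have the lower barrier, with a gap of the size it judged typical for one extra methyl group at such a terminus.

B: Before any energy, the conventions.

A: For everything below, barriers are counted from the reactant as the data set optimised it on its own; unless something else is named they are given in electronic energy, in the gas phase, at B3LYP-D3/TZVP. The energies are the RGD1 data set's own, at B3LYP-D3/TZVP; the set assigned each saddle point to its reaction with a trained classifier and reports no path followed from any of them at a DFT level; bond orders and charges are ours, at B3LYP-D3(BJ)/def2-SVP on the data set's geometries.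

B: Which member, then?

A: The blind forecast that the hydrogen member would have the lower barrier does not hold: the barrier in electronic energy at B3LYP-D3/TZVP in the gas phase (above the reactant as the data set optimised it on its own) for the hydrogen member, 55.6 kcal/mol, is higher than that for the methyl member, 53.4 kcal/mol.

B: The size of the gap?

A: On that count, the blind forecast of 2.5 kcal/mol for the gap by which the hydrogen member would lie below the other, both barriers taken in electronic energy at B3LYP-D3/TZVP in the gas phase (above the reactant as the data set optimised it on its own), came out 4.7 kcal/mol too large. Said from one member to the other, the barrier in electronic energy at B3LYP-D3/TZVP in the gas phase (above the reactant as the data set optimised it on its own) of the methyl member lies 2.2 kcal/mol below that of the hydrogen member.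

B: Now the saddle points. The change is on C8; what does the calculation have for the bond formed there?

A: A word on definitions: the bond orders are of Wiberg's kind, in the IAO basis and the charges are IAO charges, at B3LYP-D3(BJ)/def2-SVP on the data set's geometries. For the new bond and its other atom, the two members are about the same in the C8-C4 distance and the charge on C4, all at the transition state.

B: And C8 itself?

A: There the members part: the charge on C8 at the transition state of the methyl member, 0.20 e, is more positive than that at the transition state of the hydrogen member, 0.05 e.

B: Where does each saddle point stand between its two sides?

A: The transition state is central in both members.

B: And the product side?

A: In the calculation the reaction energy in electronic energy at B3LYP-D3/TZVP in the gas phase (between the molecules of the two sides, each as the data set optimised it on its own) for the methyl member, 21.0 kcal/mol, is higher than that for the hydrogen member, 17.8 kcal/mol.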